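`c1(-c2cccc(NS(=O)(c3cc(F)ccc3F)=O)c2F)c(-c2cc(NC(=O)C)ncc2)s[c:2](n1)[CH:8]1[CH2:5][CH2:6][N:1]([CH:4]2CC2)[CH2:7][CH2:3]1`

We begin with the six-membered ring C5-C6-N1-C7-C3-C8, the part that moves, and we put the whole molecule on the board: `c1(-c2cccc(NS(=O)(c3cc(F)ccc3F)=O)c2F)c(-c2cc(NC(=O)C)ncc2)s[c:2](n1)[CH:8]1[CH2:5][CH2:6][N:1]([CH:4]2CC2)[CH2:7][CH2:3]1`. N1 carries a cyclopropyl ring through C4, and C8, at the opposite corner, carries a thiazole ring through C2. That thiazole in turn bears a pyridine ring with an acetamide group and a fluorinated phenyl ring with a sulfonamide link, and we leave both of these at the edge of the board while we watch the ring. The step is a piperidine ring passing out of its chair. The chair is the one in which C4 on N1 is equatorial and C2 on C8 is axial. The energies and geometries are those of the neural network potential OrbMol v2.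

The forecaster took this chair to be the less favourable one, with the thiazole on C8 pressing against the axial hydrogens on C6 and C7 while the cyclopropyl on N1 rested comfortably equatorial. The forecaster started from the unsubstituted carbon ring, with its twist-boat and its half-chair barrier as the reference, and reasoned that nitrogen in place of one carbon softened the torsions around N1, with fewer eclipsing hydrogens and shorter carbon–nitrogen bonds, which took both values down a little. Leaving the chair, the forecaster thought, released the axial burden at C8, which could reach a pseudo-equatorial place in the twist form, and that relief brought the end down relative to the start. Part of the relief was felt at the saddle point, the forecaster judged, though eclipsing around C8 and the passage of the thiazole offset it. The cyclopropyl was taken to stay roughly equatorial-like on a pyramidal nitrogen, and the distant aryl groups were set aside as spectators. The forecaster therefore settled on a moderate barrier and a mildly uphill end.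

Now we walk the calculated path from one end to the other. A chair stands at the start and a boat-like form at the end. Gas-phase electronic energy is meant, measured from the first minimum, where nothing else is named. On the board we write a barrier of 11.4 kcal/mol in electronic energy. The path was followed from one initial conformer. Next to it we put 12.0 kcal/mol as the free energy of activation at 298 K (low modes treated after Grimme). Now we hold the forecast up to the board: for the barrier in electronic energy the forecast stood at 9.0 kcal/mol, 2.4 kcal/mol too low. The second minimum sits 7.6 kcal/mol above the first in electronic energy. The guess for the end minus the start in electronic energy, 3.5 kcal/mol, proved 4.1 kcal/mol too low. In free energy at 298 K, end minus start is 8.4 kcal/mol. We also note a barrier of 3.8 kcal/mol in electronic energy for the way back. What does the ring itself do along the way? At the top the ring's puckering amplitude comes to 0.59 Å; it is 0.57 Å in the chair and 0.72 Å in the boat-like form. And what does its nitrogen corner do? At the top the angle sum at N1 comes to 349°; it is about 335° in the chair and about 340° in the boat-like form.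

We finish with notes for the margin. The potential approximates ωB97M-V/def2-TZVPD. Whether this chair is the lower of the two was not computed. This is the first leg of a ring inversion; the way on to the other chair was not computed.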